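Faced with `[BH3-:6][NH3+:8].Fc1cccc([N:3]=[CH2:1])c1>>[BH2:6][NH2:8].Fc1cccc([NH:3][CH3:1])c1`, the forecaster judged the bare methylene carbon C1 an easy target for the hydrogen on boron.

As drawn, from left to right, this step is a transfer of two hydrogens from an amine borane to an imine.

Partner A is `[BH3-:6][NH3+:8]`, which bears H6, B6, H8 and N8, and partner B is `[CH2:1]=[N:3]c1cccc(F)c1`, which bears C1 and N3.

Reading the drawing is simple enough. On the left, B6 and N8 each carry three hydrogens, while C1 and N3 share a double bond and N3 carries the meta-fluorophenyl ring. H6 moves from boron to C1, and H8 moves from N8 to N3. Two bonds form, H6-C1 and H8-N3, and two break, B6-H6 and H8-N8, while C1-N3 drops to a single bond.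

From the structures one would expect both hydrogens to move in one cyclic transition state, with no ionic intermediate. The forecaster reasoned that the aryl ring and its fluorine would make N3 a weaker proton acceptor than an alkyl imine nitrogen. It expected the proton half to trail the hydride half, so B6-H6 should be stretched appreciably at the transition state while H8-N3 should still be long. The forecaster reasoned that the electron-poor carbon would make up for the weaker nitrogen, so the barrier should resemble that of other amine borane reductions of polar double bonds. The forecaster concluded that the transition state should be central, with one bond change advanced, the other partly done and a strongly exothermic reaction behind it.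

Now to the calculated structure, and the practical question of where the hydrogens stand at the top of the climb. Boron is the place to begin: the calculation starts from B6-H6 measuring 1.23 Å at the reactant end of the path and arrives at B6-H6 measuring 1.39 Å at the transition state. The forecast of 1.40 Å for B6-H6 is 0.01 Å longer than the calculated value and counts as a hit.

The receiving nitrogen N3 comes next, with H8-N3 measuring 1.46 Å and then H8-N3 measuring 1.01 Å at the product end of the path. The blind forecast of 1.45 Å for H8-N3 at the transition state is 0.01 Å shorter than the calculated value and counts as a hit.

The hydrogen on N8 sets out from H8-N8 measuring 1.04 Å at the reactant end of the path and reaches H8-N8 measuring 1.16 Å at the transition state. On the carbon side, the optimised structures have H6-C1 measuring 1.40 Å and then H6-C1 measuring 1.11 Å at the product end of the path.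

Next comes the energy, and for that, the level is B3LYP-D3(BJ)/def2-TZVP//B3LYP-D3(BJ)/def2-SVP in the gas phase and the energies are given in enthalpy, unless something else is named; a barrier is counted from the separated molecules. Across the whole step the calculation has a reaction energy in enthalpy between the separate, relaxed molecules of the two sides at B3LYP-D3(BJ)/def2-TZVP//B3LYP-D3(BJ)/def2-SVP in the gas phase that comes to -33.6 kcal/mol. For the climb itself it gives a barrier of 3.0 kcal/mol in enthalpy above the separated molecules at B3LYP-D3(BJ)/def2-TZVP//B3LYP-D3(BJ)/def2-SVP in the gas phase. The blind forecast of 21.0 kcal/mol for the barrier in enthalpy above the separated molecules at B3LYP-D3(BJ)/def2-TZVP//B3LYP-D3(BJ)/def2-SVP in the gas phase lies 18.0 kcal/mol over the calculated value.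

Getting the partners into position has its price: the electronic distortion energy of partner A at B3LYP-D3(BJ)/def2-SVP in the gas phase, 21.3 kcal/mol, is larger than that of partner B, 10.5 kcal/mol. Against that stands an electronic interaction energy of -31.7 kcal/mol between the two distorted partners at the transition state at B3LYP-D3(BJ)/def2-SVP in the gas phase. On the frontier orbitals, the gap from the HOMO of partner B to the LUMO of partner A at B3LYP-D3(BJ)/def2-SVP, 6.7 eV, is larger than the gap from the HOMO of partner A to the LUMO of partner B at B3LYP-D3(BJ)/def2-SVP, 5.9 eV.

Charges and bond orders need a word of definition: bond orders are Wiberg bond orders in the IAO basis and charges are IAO charges, at B3LYP-D3(BJ)/def2-SVP. Partner A has given up 0.23 e of charge at the transition state, and partner B has taken up 0.23 e of charge at the transition state. The boron atom shows B6 with a charge of -0.35 e at the reactant end of the path and then B6 with a charge of -0.18 e at the transition state. The hydrogen moving off boron shows H6 with a charge of -0.05 e at the reactant end of the path and then H6 with a charge of 0.05 e at the transition state.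

How far have the bonds come at the top? Of the two bonds being made, the bond order of H8-N3 at the transition state, 0.30, is smaller than that of H6-C1, 0.43. B6-H6 has covered 48% of the way to its product bond order at the transition state, and H6-C1 has covered 45% of the way to its product bond order. H8-N8 has covered 26% of the way to its product bond order, and H8-N3 has covered 25% of the way to its product bond order. Between the heavy atoms the calculation has C1-N3 with a bond order of 1.39 and B6-N8 with a bond order of 0.91. On average the four forming and breaking bonds stand at 36% of their change in bond order. The four bonds also come with a synchronicity of 0.81 at the transition state. The path has a single stage.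

As for the look of the saddle point, the blind forecast that the transition state would be central does not hold: the transition state is early.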